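The two drawn structures, `[CH2:2]=[CH:1][O:5][CH2:8]/[CH:6]=[CH:7]/CC#N` and `[CH2:2]=[CH:1][O:5][CH2:8]/[CH:6]=[CH:7]/OC(C)C`, share one frame. C1 and C2 make up the vinyl group, O5 joins C1 to C8, C8 is bonded to C6, and C6 carries a double bond to C7. Only the group on C7 differs. One member has a cyanomethyl group, with a methylene between C7 and the cyano group. The other has an isopropoxy group, with its oxygen bonded directly to C7. In the reaction C2-C7 forms and O5-C8 breaks in the same step, through a ring of six atoms with a chair shape. The changed group therefore sits right on an atom that gains a bond.

The forecaster reasoned that the cyanomethyl group would act much like a plain alkyl group on the barrier. It expected the isopropoxy oxygen to stabilise the reactant by conjugation with the double bond between C6 and C7. The forecaster reasoned that this conjugation would be gone in the product, and that the transition state would carry part of that loss. The forecaster argued that an oxygen donor on C7 would offer no real help to the forming bond. It expected the cyanomethyl member to have the lower barrier by a modest but clear margin.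

The level is ωB97M-V/def2-TZVP//B3LYP-D3(BJ)/def2-SVP in the gas phase and the energies are given in electronic energy, unless something else is named; a barrier is counted from the reactant at its lowest located minimum. The blind forecast that the cyanomethyl member would have the lower barrier does not hold: the barrier in electronic energy above the reactant at its lowest located minimum at ωB97M-V/def2-TZVP//B3LYP-D3(BJ)/def2-SVP in the gas phase for the cyanomethyl member, 34.5 kcal/mol, is higher than that for the isopropoxy member, 33.2 kcal/mol. As for the size of the gap, the blind forecast of 2.5 kcal/mol for the gap by which the cyanomethyl member would lie below the other, both barriers taken in electronic energy above the reactant at its lowest located minimum at ωB97M-V/def2-TZVP//B3LYP-D3(BJ)/def2-SVP in the gas phase, came out 3.8 kcal/mol too large. Between the two members, the barrier in electronic energy above the reactant at its lowest located minimum at ωB97M-V/def2-TZVP//B3LYP-D3(BJ)/def2-SVP in the gas phase of the isopropoxy member lies 1.3 kcal/mol below that of the cyanomethyl member.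

Now to the transition states, bond by bond. The bond orders are of Wiberg's kind, in the IAO basis, at B3LYP-D3(BJ)/def2-SVP. The changed group stands on C7, and the bond to ask about at that carbon is C2-C7: the two members are about the same in the mean share of their change in bond order that the two forming and breaking bonds have made and the share of its change in bond order that C2-C7 has made, all at the transition state. The breaking bond comes next, and the share of its change in bond order that O5-C8 has made at the transition state of the cyanomethyl member, 55%, is smaller than that at the transition state of the isopropoxy member, 64%. Each member can also be read on its own: O5-C8 is further along than C2-C7 at the transition state of the cyanomethyl member, and O5-C8 is further along than C2-C7 at the transition state of the isopropoxy member. On how evenly the bonds change, the synchronicity at the transition state of the cyanomethyl member, 0.74, is larger than that at the transition state of the isopropoxy member, 0.63. As for the place of the saddle point on the path, the transition state is central in both members.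

At the end of the step, the reaction energy in electronic energy between the separate, relaxed molecules of the two sides at ωB97M-V/def2-TZVP//B3LYP-D3(BJ)/def2-SVP in the gas phase for the cyanomethyl member, -18.1 kcal/mol, is lower than that for the isopropoxy member, -13.4 kcal/mol. The method that gave the geometries has its own pair of barriers: the barrier in electronic energy above the reactant at its lowest located minimum at B3LYP-D3(BJ)/def2-SVP in the gas phase for the cyanomethyl member, 29.4 kcal/mol, is higher than that for the isopropoxy member, 27.4 kcal/mol.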